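What do the drawn structures say about the reacting atoms? In `C1[CH:8]=[CH:9][CH:2]=[CH:5]1` the four labelled carbons lie in a five-membered ring, and a methylene group joins C8 and C5. In `O=C/[CH:1]=[CH:7]/c1ccco1` C1 bears the aldehyde group and C7 bears the furyl ring. C8-C1 forms and C5-C7 forms, which gives `O=C[C@@H:1]1[C@H:8]2C[C@H:5]([CH:2]=[CH:9]2)[C@H:7]1c1ccco1`. C9-C2 rises to a double bond. C8-C9 drops to a single bond, C2-C5 drops to a single bond, and C1-C7 drops to a single bond. At the transition state the reacting atoms form a ring of six atoms, in the endo shape, with the aldehyde carbonyl group s-cis to the C1-C7 double bond.

How high should the climb be, judged from the structures alone? The forecaster reasoned that the ring keeps the diene ready to react. It reasoned that the aldehyde group activates the alkene of the other partner. The furyl group was expected to offset part of that activation and to push the barrier up somewhat. For the reaction energy, the forecaster argued that two pi bonds are traded for two sigma bonds, so a strong release of energy was expected. The lost conjugation between furan, alkene and aldehyde was expected to trim that release.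

Before any energy can be quoted, its convention has to be known: what follows is electronic energy at ωB97M-V/def2-TZVP on geometries from B3LYP-D3(BJ)/def2-SVP in the gas phase wherever nothing else is named, with each barrier counted from the separated molecules. For this saddle point the calculation finds a barrier of 14.6 kcal/mol in electronic energy above the separated molecules at ωB97M-V/def2-TZVP//B3LYP-D3(BJ)/def2-SVP in the gas phase. On the height of the climb, the blind forecast of 17.0 kcal/mol for the barrier in electronic energy above the separated molecules at ωB97M-V/def2-TZVP//B3LYP-D3(BJ)/def2-SVP in the gas phase came out 2.4 kcal/mol too high. The product side follows with a reaction energy in electronic energy between the separate, relaxed molecules of the two sides at ωB97M-V/def2-TZVP//B3LYP-D3(BJ)/def2-SVP in the gas phase that comes to -24.2 kcal/mol. The blind forecast of -30.0 kcal/mol for the reaction energy in electronic energy between the separate, relaxed molecules of the two sides at ωB97M-V/def2-TZVP//B3LYP-D3(BJ)/def2-SVP in the gas phase came out 5.8 kcal/mol too low.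

What do other levels make of the same geometries? Side by side, with the saddle point and the minima on both sides kept as optimised at B3LYP-D3(BJ)/def2-SVP, the barrier in electronic energy above the separated molecules in the gas phase comes to 10.1 kcal/mol at B3LYP-D3(BJ)/def2-SVP, 15.3 kcal/mol at B3LYP-D3(BJ)/def2-TZVP, 12.3 kcal/mol at M06-2X/6-311+G(d,p), 10.4 kcal/mol at M06-2X/6-31G(d) and 14.6 kcal/mol at ωB97M-V/def2-TZVP. For the first change of level, set against B3LYP-D3(BJ)/def2-SVP, B3LYP-D3(BJ)/def2-TZVP//B3LYP-D3(BJ)/def2-SVP raises the barrier, counted from the separated molecules, by 5.2 kcal/mol, both in electronic energy in the gas phase. Next, set against B3LYP-D3(BJ)/def2-SVP, M06-2X/6-311+G(d,p)//B3LYP-D3(BJ)/def2-SVP raises the barrier, counted from the separated molecules, by 2.2 kcal/mol, both in electronic energy in the gas phase. Then, set against B3LYP-D3(BJ)/def2-SVP, M06-2X/6-31G(d)//B3LYP-D3(BJ)/def2-SVP moves the barrier, counted from the separated molecules, by 0.3 kcal/mol, which counts as about the same, both in electronic energy in the gas phase.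

What does a surrounding medium do to the number? In one model, going from the gas phase to a conductor-like polarizable continuum model of toluene at B3LYP-D3(BJ)/def2-SVP, in electronic energy, moves the barrier, counted from the separated molecules, by 1.0 kcal/mol, which counts as about the same. In another, going from the gas phase to the SMD (solvation model based on density) continuum model of toluene at B3LYP-D3(BJ)/def2-SVP, in electronic energy, raises the barrier, counted from the separated molecules, by 2.4 kcal/mol. For acetonitrile, going from the gas phase to a conductor-like polarizable continuum model of acetonitrile at B3LYP-D3(BJ)/def2-SVP, in electronic energy, raises the barrier, counted from the separated molecules, by 1.9 kcal/mol. Finally, going from the gas phase to the SMD (solvation model based on density) continuum model of acetonitrile at B3LYP-D3(BJ)/def2-SVP, in electronic energy, raises the barrier, counted from the separated molecules, by 2.9 kcal/mol.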